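`C/[CH:1]=[CH:2]\[CH:8]=[O:9].C/[CH:7]=[CH:4]\c1ccco1`

Six atoms make up the ring in which the bonds change, namely C1, C2, C8, O9, C7 and C4, and the reaction as drawn is `C/[CH:1]=[CH:2]\[CH:8]=[O:9].C/[CH:7]=[CH:4]\c1ccco1>>C[C@@H:1]1[CH:2]=[CH:8][O:9][C@@H:7](C)[C@H:4]1c1ccco1`.

As drawn, from left to right, this step is a hetero-Diels-Alder reaction of a heterodiene with an alkene.

Partner A is `C/[CH:1]=[CH:2]\[CH:8]=[O:9]`, which bears C1, C2, C8 and O9, and partner B is `C/[CH:7]=[CH:4]\c1ccco1`, which bears C4 and C7.

Which bonds have to change? Reading the two sides of the drawing, the new bonds C1-C4 and O9-C7 close the ring. C1-C2 drops to a single bond, C8-O9 drops to a single bond and C4-C7 drops to a single bond, while C2-C8 rises to a double bond.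

What stands on the reacting atoms? A methyl group sits on C1 and another on C7, the furan ring sits on C4, and C8 carries a hydrogen. The two methyl groups and the furan ring all stand on atoms that take part in a new bond.

How long are the two new bonds at the saddle point? The optimised structure, endo in shape, has 2.12 Å for C1-C4 and 2.07 Å for O9-C7 at the transition state. The product ring has C1-C4 at 1.55 Å at the product end of the path and O9-C7 at 1.43 Å.

The bond orders are of Wiberg's kind, in the IAO basis and the charges are IAO charges, at B3LYP-D3(BJ)/def2-SVP. How far has each new bond come on that scale? C1-C4 stands at 44% of its change in bond order at the transition state, and O9-C7 stands at 37% of its change in bond order. The same structure carries a synchronicity of 0.91 at the transition state.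

What has happened meanwhile to the carbon-oxygen bond and to its neighbour in partner A? The transition state has C8-O9 with a bond order of 1.47 at the transition state and C2-C8 with a bond order of 1.41.

Where between reactant and product does the saddle point lie, and do the bonds change in one go? The saddle point is central, and along the path the bonds change in one stage.

Which partner gives electrons to the other? The gap from the HOMO of partner B to the LUMO of partner A at B3LYP-D3(BJ)/def2-SVP, 3.8 eV, is smaller than the gap from the HOMO of partner A to the LUMO of partner B at B3LYP-D3(BJ)/def2-SVP, 6.1 eV. Partner B has given up 0.15 e of charge at the transition state, and partner A has taken up 0.15 e of charge at the transition state.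

How high is the barrier? What follows is free energy (harmonic, 1 M) at ωB97M-V/def2-TZVP on geometries from B3LYP-D3(BJ)/def2-SVP in the gas phase, with each barrier counted from the separated molecules, wherever nothing else is named. The calculation gives a barrier of 41.0 kcal/mol in free energy (harmonic, 1 M) above the separated molecules at ωB97M-V/def2-TZVP//B3LYP-D3(BJ)/def2-SVP in the gas phase.

What does it cost, in electronic energy, to bend each partner into shape? The electronic distortion energy of partner B at B3LYP-D3(BJ)/def2-SVP in the gas phase, 14.6 kcal/mol, is smaller than that of partner A, 22.5 kcal/mol. The 22.5 kcal/mol of electronic energy to distort partner A, the 14.6 kcal/mol of electronic energy to distort partner B and the electronic interaction energy of -15.0 kcal/mol between them add up to the barrier of 22.1 kcal/mol in electronic energy above the separated molecules at B3LYP-D3(BJ)/def2-SVP in the gas phase.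

Where does the step end? It closes with a -13.9 kcal/mol reaction energy in free energy (harmonic, 1 M) between the separate, relaxed molecules of the two sides at ωB97M-V/def2-TZVP//B3LYP-D3(BJ)/def2-SVP in the gas phase.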